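`N#Cc1ccc(/[CH:8]=[CH:6]/[CH2:9][B:2](Cl)Cl)cc1>>N#Cc1ccc([C@H:8]([CH:6]=[CH2:9])[B:2](Cl)Cl)cc1`

`C[Si](C)(C)/[CH:8]=[CH:6]/[CH2:9][B:2](Cl)Cl>>C[Si](C)(C)[C@H:8]([CH:6]=[CH2:9])[B:2](Cl)Cl`

Read from left to right, both reactions drawn here are of one class: each is a 1,3-borotropic shift of an allylboron compound.

The single change between the two structures is the group on C8: a para-substituted benzene ring bearing a cyano group in the 4-cyanophenyl member, and a silicon atom bearing three methyl groups in the trimethylsilyl member. The rest of the two reactants is identical. Each reactant is built on a chain of three carbon atoms, C9, C6 and C8. C9 is a methylene carbon bonded to B2, a boron atom that also carries two chlorine atoms. C6 and C8 are joined by a double bond, drawn trans, and each of them bears one hydrogen. In both reactions B2-C8 forms and B2-C9 breaks. In the drawn structures C6-C8 drops to a single bond and C9-C6 rises to a double bond. The varied group therefore sits directly on an atom that gains a bond, and it stays attached to C8 throughout. In each product C8 is a stereocentre bearing hydrogen, boron, the varied group and a vinyl group made up of C6 and C9. Each product is an isomer of its reactant and is again an allylboron compound.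

The zero of both barriers is the reactant at its lowest located minimum; the kind of energy and the medium stay the same throughout: electronic energy, in the gas phase; one set of geometries, from B3LYP-D3(BJ)/def2-SVP, serves both levels; at 1.0 kcal/mol or less a gap counts as too close to call.

At B3LYP/def2-SVP one finds a barrier of 28.8 kcal/mol for the 4-cyanophenyl member and of 24.7 kcal/mol for the trimethylsilyl member: the two lie 4.1 kcal/mol apart, and the trimethylsilyl member has the lower barrier.

For the 4-cyanophenyl member the barrier at B3LYP-D3(BJ)/def2-SVP is 26.3 kcal/mol, for the trimethylsilyl member it is 21.2 kcal/mol, a gap of 5.1 kcal/mol with the trimethylsilyl member as the lower.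

Between B3LYP/def2-SVP and B3LYP-D3(BJ)/def2-SVP the two barriers move by -2.5 kcal/mol (the 4-cyanophenyl member) and -3.5 kcal/mol (the trimethylsilyl member); with its sign, as the trimethylsilyl member's barrier less the 4-cyanophenyl member's, the gap reads -4.1 kcal/mol and then -5.1 kcal/mol: a move of 1.0 kcal/mol.

With 90 pairs of 91 reactions of this class counted, barriers move by 2.5 kcal/mol in the median, gaps by 0.8 kcal/mol, each taken without its sign; in eight of ten pairs the gap moves by 1.1 kcal/mol at most; among the 57 pairs with a called gap at B3LYP/def2-SVP the order is the same at B3LYP-D3(BJ)/def2-SVP for 52, the other way round for none and too close to call for 5; this pair is among those counted.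

When a further pair of the class is taken up, the gap at B3LYP-D3(BJ)/def2-SVP is estimated as the gap at B3LYP/def2-SVP, plus or minus 1.1 kcal/mol in eight cases of ten; a single barrier is another matter: its median move, 2.5 kcal/mol, is at least twice the gap's, 0.8 kcal/mol; how true either level is lies outside these numbers.

This pair's own move of the gap, 1.0 kcal/mol, lies within the 1.1 kcal/mol of eight in ten; and the order stands: the lower barrier is the trimethylsilyl member's at B3LYP/def2-SVP and at B3LYP-D3(BJ)/def2-SVP.

How often such an estimate holds was counted on some computed cases of the class; for further cases it may hold less often.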